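This case starts from the structures in `C[CH:10]=[CH2:6].N#Cc1ccc([C:8](=[O:4])[O:3][OH:9])cc1>>C[C@@H:10]1[CH2:6][O:9]1.N#Cc1ccc([C:8]([OH:4])=[O:3])cc1`. The alkene is a three-carbon chain: C10 carries the methyl group and C6 is a methylene end, so the two carbons of the double bond differ by that one substituent. The peracid has a benzene ring with the cyano group at one position and, opposite it, C8. That carbon holds the doubly bonded O4 and the singly bonded O3; O3 is joined to O9, and O9 carries H9. The oxygen O9 therefore stands next to O3 and bears the one hydrogen that moves.

The step drawn here, read from left to right, is an epoxidation of an alkene by a peracid (the Prilezhaev reaction).

Reading across the arrow, C6-O9 and C10-O9 form, O9-O3 and O9-H9 break, and H9-O4 forms. C6-C10 drops to a single bond, O3-C8 rises to a double bond, and C8-O4 drops to a single bond. The alkene ends as a three-membered ring of two carbons and one oxygen, and the peracid as a carboxylic acid with the cyano group still in place. The drawing leaves open how these changes are ordered and how high the path climbs.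

Two conventions apply to everything below. Unless something else is named, an energy here is an electronic energy at B3LYP-D3(BJ)/def2-SVP in the gas phase, and a barrier is counted from the complex of the two partners. By bond order is meant the Wiberg bond order in the IAO basis, by charge the IAO charge.

The atom to watch is O9, with its contacts to C6, C10, H9 and O3, and then H9 with its contact to O4. Once 5% of the stretch of the path in which the bonds change lies behind, the electronic energy at B3LYP-D3(BJ)/def2-SVP in the gas phase has come to 9.4 kcal/mol above the complex of the two partners; C6-O9 measures 2.42 Å (bond order 0.07), C10-O9 measures 2.42 Å (0.06), H9-O4 measures 1.74 Å (0.10), O9-H9 measures 0.99 Å (0.75), O9-O3 measures 1.51 Å (0.89).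

Where along this stretch does the transition state lie? The transition state is reached at 38% of the stretch of the path in which the bonds change. The calculation assigns that saddle point a barrier of 17.1 kcal/mol at B3LYP-D3(BJ)/def2-SVP in the gas phase, in electronic energy, above the complex of the two partners. Beside it the calculation places a barrier of 25.4 kcal/mol at ωB97M-V/def2-TZVP//B3LYP-D3(BJ)/def2-SVP in the gas phase, in electronic energy, above the complex of the two partners.

How far have the bond changes come at that saddle point? Judged by how far the bond changes have come at the transition state, 27% on average (under 40% early, over 60% late), the transition state is early; the per cent of the stretch says where it lies on the way, which is another measure.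

And how does the hydrogen transfer stand against the new carbon-oxygen bonds there? At the transition state, C6-O9 is further along than H9-O4, and at the transition state, H9-O4 is less advanced than C10-O9.

Do the bonds change together or one after the other? Along the path O9-O3 changes before O9-H9, and along the path H9-O4 lags behind C6-O9. In figures, O9-O3 is half changed at 41% of the stretch of the path in which the bonds change, C6-O9 is half changed at 52% of that stretch, and C10-O9 is half changed at 56% of that stretch. At H9, H9-O4 is half changed at 85% of that stretch, and O9-H9 is half changed at 86% of that stretch. Along the path H9-O4 and O9-H9 change together. The path has a single stage.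

Now the bonds to look at are O9-O3 and O9-H9. Once 77% of the stretch of the path in which the bonds change lies behind, the electronic energy at B3LYP-D3(BJ)/def2-SVP in the gas phase has come to 0.1 kcal/mol below the complex of the two partners; C6-O9 measures 1.70 Å (bond order 0.75), C10-O9 measures 1.76 Å (0.66), H9-O4 measures 1.48 Å (0.29), O9-H9 measures 1.12 Å (0.56), O9-O3 measures 2.16 Å (0.11). The point at 77% of that stretch is not the path's end: its energy stands 57.1 kcal/mol above the minimum at the product end of the path. The calculation gives a -57.2 kcal/mol reaction energy at B3LYP-D3(BJ)/def2-SVP in the gas phase, in electronic energy, between the minima at the two ends of the path.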